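The labelled reaction `C/[N+:4]([CH2-:5])=[CH:7]\C#N.C[C:3](C#N)=[CH2:1]>>C[N:4]1[CH2:5][CH2:1][C@@:3](C)(C#N)[C@H:7]1C#N` brings together two partners that each carry a cyano group on a reacting carbon. In the ylide `C/[N+:4]([CH2-:5])=[CH:7]\C#N`, N4 bears a methyl group and a formal positive charge. It is flanked on one side by C5, a methylene end with a formal negative charge, and on the other by C7, a carbon that holds one hydrogen and a cyano group and is drawn with a double bond to N4. In the alkene `C[C:3](C#N)=[CH2:1]`, the double bond joins C1, a methylene end with no substituent, to C3, which holds a methyl group and a cyano group. The product as drawn pairs these carbons in one particular way: C5 goes to C1, so the two methylene ends are joined, and C7 goes to C3, so the two carbons bearing cyano groups become neighbours. C7-C3 and C5-C1 form in the same step, and C3-C1 and N4-C7 drop to single bonds. N4, C5, C1, C3 and C7 then make up the five-membered ring of the pyrrolidine `C[N:4]1[CH2:5][CH2:1][C@@:3](C)(C#N)[C@H:7]1C#N`. The formal charges of the ylide are gone from this structure, and N4 is a ring amine that still bears its methyl group. C1 and C5 are adjacent ring methylene carbons. C3 is a quaternary carbon bonded to a methyl group, a cyano group, C1 and C7, while C7 is bonded to a hydrogen, a cyano group, N4 and C3. Both are stereocentres, and the product is drawn as a single stereoisomer. Neither cyano group takes part in a bond change, and each stays on the carbon where it stands in the reactants. The transition state that links these structures has the endo shape.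

Each number in a solvent rests on single points at the gas-phase geometries, in electronic energy at B3LYP-D3(BJ)/def2-SVP, and is set against the gas phase; the barrier is counted from the complex of the two partners; up to 0.5 kcal/mol counts as about the same. The calculation gives the endo transition state a barrier of 5.8 kcal/mol in the gas phase. In acetonitrile the conductor-like model lowers the barrier by 5.2 kcal/mol and SMD lowers it by 5.2 kcal/mol. In toluene the conductor-like model lowers the barrier by 2.6 kcal/mol and SMD lowers it by 1.7 kcal/mol. In the conductor-like model the barrier comes out 2.6 kcal/mol lower in acetonitrile than in toluene. By charge is meant the IAO charge. The labelled atoms are N4, C5 and C7 of the ylide and C1 and C3 of the alkene, and at them C7-C3 and C5-C1 form while C3-C1 and N4-C7 drop to single bonds. The labelled atoms bear 0.11 e less charge, whatever its sign, at the transition state than at the reactant end of the path. Take 100 steps computed alike whose labelled atoms bear over 0.10 e less charge, signs aside, at the transition state: acetonitrile in the conductor-like model lowers the barrier in 31 of them, leaves it about the same in 36 and raises it in 33; this step is among the 31 with the lower barrier; in SMD acetonitrile lowers this step's barrier.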